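`CC(=O)O[C:2]1=[C:5](C)[CH2:8][O:7][C:3](=O)[CH2:6]1>>CC(=O)O[C:2]([C:5](C)=[CH2:8])=[CH2:6].O=[C:3]=[O:7]`

`C[C:5]1=[C:2](c2ccco2)[CH2:6][C:3](=O)[O:7][CH2:8]1>>C[C:5]([C:2](c1ccco1)=[CH2:6])=[CH2:8].O=[C:3]=[O:7]`

The two reactions shown share their class: either one, taken from left to right as drawn, is a retro-hetero-Diels-Alder loss of carbon dioxide from a 3,6-dihydro-2-pyranone to a diene.

One thing separates the two starting rings: the acetoxy member carries an acetoxy group on C2, and the 2-furyl member carries a 2-furyl group on that same carbon. Each left-hand side is one molecule, a six-membered ring holding one ring oxygen, a carbonyl group and a carbon-carbon double bond. Each right-hand side is two molecules: an open-chain diene and carbon dioxide. Reading across the arrow, C6-C3 breaks and C8-O7 breaks, and the ring is gone. C3 and O7 leave as part of the carbon dioxide, where O7-C3 rises to a double bond. In the remaining carbon chain, C6-C2 rises to a double bond and C5-C8 rises to a double bond, while C2-C5 drops to a single bond. C6 and C8 are now the methylene ends of the diene. The changed group stands on C2 on both sides of each arrow, so it sits directly on an atom whose bonds change. On the diene, that carbon is an inner one, bonded to C6 and C5. C6, the atom that loses C3, is next to the group's carbon, and C8, the atom that loses O7, lies further off, beyond C5.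

A difference of 1.0 kcal/mol or less is too close to call; above that, the lower reaction energy is the more negative or less positive one; at neither level is a structure relaxed again: reactants and products stand as optimised at B3LYP-D3(BJ)/def2-SVP; either member's reaction energy is a difference between the separate, relaxed molecules of the two sides: right-hand side less left-hand side; gas phase and electronic energy are common to the four reaction energies.

At B3LYP/def2-SVP, 0.6 kcal/mol is computed as the reaction energy of the acetoxy member, 2.2 kcal/mol as that of the 2-furyl member: the acetoxy member is lower in reaction energy by 1.6 kcal/mol.

The acetoxy member has a reaction energy of 4.3 kcal/mol at B3LYP-D3(BJ)/def2-SVP, the 2-furyl member one of 6.3 kcal/mol; the difference comes to 2.0 kcal/mol, and the lower value belongs to the acetoxy member.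

The difference, the 2-furyl member's reaction energy less the acetoxy member's, is itself a reaction energy: that of a formal exchange, the 2-furyl member's reaction run forwards and the acetoxy member's run backwards.

Putting B3LYP-D3(BJ)/def2-SVP in place of B3LYP/def2-SVP shifts the acetoxy member's reaction energy by +3.7 kcal/mol and the 2-furyl member's by +4.1 kcal/mol; with its sign, the difference is +1.6 kcal/mol before and +2.0 kcal/mol after the change, 0.4 kcal/mol apart.

For 387 pairs from 306 reactions of the class, 0.4 kcal/mol is the median size of a difference's change, 4.5 kcal/mol that of a reaction energy's shift; in eight pairs out of ten the change is 0.9 kcal/mol or less; a lower member is named at B3LYP/def2-SVP in 276 pairs; at B3LYP-D3(BJ)/def2-SVP that member stays lower in 258, gives way in none, and the call is too close in 18; this pair was itself counted.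

If a further pair from the class is to be judged, the difference at B3LYP-D3(BJ)/def2-SVP can be put equal to the one at B3LYP/def2-SVP, a rule that is off by 0.9 kcal/mol or less eight times out of ten; in 258 of the 276 ranked pairs the lower member stays the same; one reaction energy alone shifts by 4.5 kcal/mol in the median, at least double the 0.4 kcal/mol of a difference; the counts compare one setting with the other and give no verdict on either level.

For this pair the rule is off by 0.4 kcal/mol, a miss within the 0.9 kcal/mol that covers eight pairs in ten; the ranking is the same both times: the acetoxy member lies lower at B3LYP/def2-SVP and at B3LYP-D3(BJ)/def2-SVP.

How often such an estimate holds was counted on some computed cases of the class; for further cases it may hold less often.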